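Which bonds change in the step `CCC[c:8]1[n:3][n:1][n:2](C)[n:4]1>>CCC[C:8]#[N+:4][N-:2]C.[N:3]#[N:1]`, and what barrier does it have? In the reactant `CCC[c:8]1[n:3][n:1][n:2](C)[n:4]1`, a propyl group sits on C8 and a methyl group sits on N2. The step drawn here, read from left to right, is a loss of dinitrogen from a 2,5-disubstituted tetrazole to a nitrile imine. The tetrazole is a five-membered ring of one carbon atom and four nitrogen atoms. In this ring C8 is bonded to N3 and N4, N2 is bonded to N1 and N4, and N1 is bonded to N3. Two bonds break: C8-N3 and N2-N1. Atoms N1 and N3 form dinitrogen `N#N`, drawn with a triple bond between them. The other product, `CCC[C:8]#[N+:4][N-:2]C`, is an open chain running from C8 through N4 to N2. In it C8 bears a triple bond to N4, N4 carries a formal positive charge, and N2 carries a formal negative charge.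

Counted from the minimum at the reactant end of the path: electronic energies, gas phase, geometries from B3LYP-D3(BJ)/def2-SVP throughout. Between M06-2X/def2-TZVP and ωB97M-V/def2-TZVP this step's barrier moves by +0.7 kcal/mol: from 50.0 kcal/mol to 50.7 kcal/mol. That move has a median of +1.3 kcal/mol in its class (64 steps computed alike) and runs from +0.8 kcal/mol to +1.4 kcal/mol in eight of ten: this step lies under the lower end of that span. For a next step of this class computed alike, add the class's median to its barrier at M06-2X/def2-TZVP and allow 0.5 kcal/mol either way for the barrier at ωB97M-V/def2-TZVP: of the steps counted, eight of ten or more bear that out. With nothing added this step's barriers at M06-2X/def2-TZVP and at ωB97M-V/def2-TZVP lie 0.7 kcal/mol apart; once the median is added the distance is 0.6 kcal/mol (the sum: 51.3 kcal/mol): outside the allowance. This step is itself among the 64 steps counted.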